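In `CN(C)C(=O)[C@@:8](C)([CH3:5])[O:4][CH:3]=[O:6]>>CN(C)C(=O)[C:8](C)=[CH2:5].[O:4]=[CH:3][OH:6]`, the carbon C8 of the reactant carries a dimethylamide carbonyl group and a methyl group right beside the reacting atoms. The step drawn here, read from left to right, is an ester pyrolysis (syn elimination of an acid from a carboxylic or carbonic ester).

The reactant, `CN(C)C(=O)[C:8](C)([CH3:5])[O:4][CH:3]=[O:6]`, is an ester of formic acid on a tertiary carbon: O4 joins C8 to the formyl carbon C3, and C3 is doubly bonded to O6. C5 is a methyl carbon on C8, and H5 is one of its three hydrogens. The product side holds two separate molecules. One, `[CH2:5]=[C:8](C)C(=O)N(C)C`, is the dimethylamide of methacrylic acid, an alkene with C5 as its methylene end and C8 as its substituted end. The other, `[O:4]=[CH:3][OH:6]`, is formic acid, in which O4 is the carbonyl oxygen and O6 is the hydroxyl oxygen. On the product side H5-O6 is new, while H5-C5 and C8-O4 are gone. C5-C8 rises to a double bond. O4-C3 rises to a double bond, and C3-O6 drops to a single bond. At the transition state the reacting atoms H5, C5, C8, O4, C3 and O6 form a ring of six atoms.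

The geometries, the harmonic frequencies and the energies all come from one level, B3LYP-D3(BJ)/def2-SVP in the gas phase; throughout this class one molecule becomes two; the two reaction energies told here are taken between the separate, relaxed molecules of the two sides, as the product side's energy less the reactant side's; 298.15 K, every species an ideal gas at 1 atm. A correction of -15.5 kcal/mol leads from this step's reaction energy of 19.2 kcal/mol in electronic energy to 3.7 kcal/mol in free energy. By itself the entropy term is -13.5 kcal/mol: each of the two products has translation and rotation of its own, where the one reactant had a single share; zero-point energy and thermal enthalpy make up the other -2.0 kcal/mol of the correction. Taking every class together, over 8,144 computed steps in which one molecule becomes two, none larger than 24 non-hydrogen atoms, the median of the corrections is -15.1 kcal/mol and four in five fall between -17.1 kcal/mol and -13.3 kcal/mol; where no class is known, take 15.1 kcal/mol off the electronic reaction energy and keep a margin of 2.0 kcal/mol. The margin is too narrow for some kinds of splitting, though, which take off about 18 kcal/mol. For the 226 steps counted in this class alone the correction has a median of -14.9 kcal/mol and spans -15.9 kcal/mol to -14.0 kcal/mol in four cases of five; this step lies inside that range. The finer rule puts the reaction energy in free energy of a further step of the class at its electronic reaction energy less 14.9 kcal/mol, margin 1.0 kcal/mol, that range's farthest reach from its median; what the margin covers is the correction's spread, not the error of a reaction energy. On this step, by the count of molecules alone, 19.2 kcal/mol less 15.1 kcal/mol gives 4.1 kcal/mol, 0.4 kcal/mol from the computed 3.7 kcal/mol: inside the count's margin of 2.0 kcal/mol. Worked with the class's median, 19.2 kcal/mol less 14.9 kcal/mol comes to 4.3 kcal/mol, 0.6 kcal/mol from the computed 3.7 kcal/mol, inside the class's margin of 1.0 kcal/mol; the nearer estimate is the coarser one.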